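I begin with what is drawn: `N1(c2nc(c3c(cccc3)n2)[C@@](C)([OH:2])c2ccc(cc2)OC)CC1.c1c(N2CCCC2)cc[n+:6](c1)[C:4](=O)C(C)C.C(C)(C(=O)[O-:8])C>>O(c1ccc([C@]([O:2][C:4](C(C)C)=O)(c2c3c(cccc3)nc(N3CC3)n2)C)cc1)C.CC(C)C([OH:8])=O.C1N(CCC1)c1cc[n:6]cc1`. The step is an acyl transfer from an acyl pyridinium ion to an alcohol, with a carboxylate taking the proton. I read the substrate. Its hydroxyl stands on a carbon that also bears a methyl group, a methoxyphenyl ring and a fused ring system with two nitrogens. O2 carries H2. I read the isobutyryl pyrrolidinopyridinium. The positive charge is drawn on N6, and N6 holds the carbonyl carbon C4. A pyrrolidine ring stands opposite N6 on the pyridinium ring. I read the isobutyrate. The negative charge is drawn on O8. I compare the two sides. O2-C4 forms and H2-O8 forms. C4-N6 breaks and O2-H2 breaks.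

I take up a forecast next. The forecaster had the structures, the bonds that change, the method and what was asked, but no number. The forecaster pictured the reactants as a tightly bound ion pair in the gas phase. It reasoned that part of that attraction would have to be given up, which would argue for a real barrier. It thought the pyrrolidino group would make the pyridinium a poorer electrophile and a worse leaving group. It judged that the quaternary carbon at O2 and the branched isopropyl group on C4 would add to the barrier. Against this, the forecaster argued that the carboxylate would be a powerful base in the gas phase and would activate the alcohol. Then the forecaster guessed one figure for the barrier. The forecaster expected C4-N6 to be stretched well beyond a normal length at the saddle point, since it judged the neutral pyridine a good leaving group. It expected H2 to be largely transferred to O8 there, because it reasoned that alkoxide character would drive the attack. It thought carboxylic acid formation would be favourable in the gas phase. The forecaster concluded that H2-O8 should be only slightly longer than a normal hydroxyl bond.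

I turn to the calculation. Behind both energies and geometries stands a neural network potential, OrbMol v2. The potential imitates ωB97M-V with def2-TZVPD. A small network taught on like steps at the potential's target DFT level adjusted the electronic energies and left the geometries unchanged. Counting starts at the minimum at the start of the path, in gas-phase electronic energy; at the start of the path the molecules lie together as a single complex. I note the balance of the step: a reaction energy of -0.3 kcal/mol between the minima at either end, with the products still together as one complex. Now the height. I commit to a 14.2 kcal/mol barrier. The blind guess of 15.0 kcal/mol for the barrier proved 0.8 kcal/mol too high. A single arrangement and conformer of the partners was followed, and a lower one may exist.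

Now the bonds. GFN2-xTB gave the bond orders, of Wiberg's kind. I begin with the attacking oxygen and find O2-C4 at 1.92 Å at the saddle point, with an O2-C4 bond order of 0.38. For comparison I note O2-C4 at 1.37 Å at the path's product end.

Next, the bond to the ring. I write down C4-N6 at 1.47 Å in the path's first minimum. Beside it stand a C4-N6 bond order of 0.81 in the transition state and C4-N6 at 1.53 Å at the saddle point. The forecast of 1.80 Å for C4-N6 lay 0.27 Å too long.

Then the proton. On the alcohol side I have O2-H2 at 1.02 Å at the start of the path. Against that I set an O2-H2 bond order of 0.15 in the transition state and O2-H2 at 1.49 Å at the saddle point. On the carboxylate side I note H2-O8 at 0.98 Å at the path's end. With it go an H2-O8 bond order of 0.67 in the transition state and H2-O8 at 1.04 Å in the transition structure. The forecast of 1.12 Å for H2-O8 ended up 0.08 Å too long. Electronic energies include no zero-point energy, while a hydrogen moves in this step. At the end of this path the pyridine has left the carbon; a shallow tetrahedral adduct on the way is not ruled out at the reference level.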